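`C/[CH:3]=[CH:9]\OC(F)(F)F.Fc1cc(F)cc([C:5](=[O:8])[O:6][OH:4])c1>>C[C@@H:3]1[C@H:9](OC(F)(F)F)[O:4]1.Fc1cc(F)cc([C:5]([OH:8])=[O:6])c1`

`C/[CH:3]=[CH:9]\CO.Fc1cc(F)cc([C:5](=[O:8])[O:6][OH:4])c1>>C[C@H:3]1[C@@H:9](CO)[O:4]1.Fc1cc(F)cc([C:5]([OH:8])=[O:6])c1`

The pair shown is made of two reactions of a single class: from left to right as drawn, an epoxidation of an alkene by a peracid (the Prilezhaev reaction) each time.

The two reactions differ in one group, the group on C9: the trifluoromethoxy member has a trifluoromethoxy group there, joined to C9 through its oxygen atom, and the hydroxymethyl member has a hydroxymethyl group, joined to C9 through its methylene carbon. On the left-hand side of each reaction stand two molecules. One is an alkene with the double bond C3-C9, a methyl group on C3 and the varied group on C9. The other is the peracid, a difluorophenyl ring bearing C5, with O8 doubly bonded to C5, O6 bonded to C5 and O4, and H4 on O4. On the right-hand side stand two molecules as well: a three-membered ring of C3, C9 and O4, and difluorobenzoic acid, in which the former H4 is bonded to O8. In both members the right-hand side has the new bonds C3-O4, C9-O4 and H4-O8, and the bonds O4-O6 and O4-H4 are gone. C3-C9 drops to a single bond, O6-C5 rises to a double bond, and C5-O8 drops to a single bond. On each side the varied group stands directly on an atom whose bonds change: C9 of the double bond on the left, C9 of the ring on the right.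

In the solvent model no structure is relaxed again: reactants and products stand as optimised in the gas phase; right-hand side less left-hand side, taken between the separate, relaxed molecules of the two sides: that is either member's reaction energy; the reaction energies compared are electronic ones, from the single level B3LYP-D3(BJ)/def2-SVP; reaction energies are ranked with their signs, the more negative being the lower, and not ranked at 1.0 kcal/mol or less apart.

In the gas phase, -52.4 kcal/mol is computed as the reaction energy of the trifluoromethoxy member, -54.5 kcal/mol as that of the hydroxymethyl member; the difference comes to 2.1 kcal/mol, and the lower value belongs to the hydroxymethyl member.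

In a conductor-like polarizable continuum model of toluene the reaction energy of the trifluoromethoxy member is -54.0 kcal/mol and that of the hydroxymethyl member -55.6 kcal/mol, so that the hydroxymethyl member lies 1.6 kcal/mol lower.

On paper, the hydroxymethyl member's reaction forwards and the trifluoromethoxy member's backwards add up to an exchange, whose energy is the hydroxymethyl member's reaction energy less the trifluoromethoxy member's.

On going from the gas phase to the conductor-like model of toluene the reaction energy of the trifluoromethoxy member shifts by -1.6 kcal/mol, the one of the hydroxymethyl member by -1.1 kcal/mol; the difference reads -2.1 kcal/mol in the gas phase and -1.6 kcal/mol in the conductor-like model of toluene and so changes by 0.5 kcal/mol.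

Within the class (570 counted pairs from 412 reactions), 0.2 kcal/mol is the median size of a difference's change, 1.5 kcal/mol that of a reaction energy's shift; in eight pairs out of ten the change is 0.5 kcal/mol or less; of 314 pairs with a lower member in the gas phase, that member is still the lower in the conductor-like model of toluene in 302, the other one in none, and the call is too close in 12; that count includes this pair.

If the pair is a new one of this class, the difference in the gas phase is kept as the estimate in the conductor-like model of toluene, with 0.5 kcal/mol either way covering eight cases out of ten; in 302 of the 314 ranked pairs the lower member stays the same; for a single reaction energy the median shift is 1.5 kcal/mol, two times the difference's 0.2 kcal/mol or more; what is measured is the change of medium, not the error of the continuum model.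

This pair: a change of 0.5 kcal/mol in the difference, within the 0.5 kcal/mol that covers eight pairs in ten; the hydroxymethyl member stays the lower member, in the gas phase and in the conductor-like model of toluene.

How often such an estimate holds was counted on some computed cases of the class; for further cases it may hold less often.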